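Let us start where the forecaster started, with the two structures side by side on the board. The forecaster pictured an allyl group handed from boron to a carbonyl carbon through a closed ring of reacting atoms, with no intermediate expected along the way. The forecaster reasoned that the trifluoromethyl group should make the aldehyde carbon strongly electrophilic, so that the carbon-carbon bond would be easy to make. It reasoned that the two oxygens on boron would feed into the empty boron orbital, so that binding the carbonyl oxygen should carry some cost. The forecaster thought that the boat arrangement would add an eclipsing penalty, and it expected a moderate height above the free molecules all the same. For the geometry the forecaster expected the boron-oxygen contact to be well developed at the saddle point, while the carbon-boron bond would be stretched only slightly from a normal single bond. The forecaster judged the bond changes to be partly advanced, and it guessed a central transition state.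

Now we draw it ourselves. The whole step is `C1CO[B:3]([CH2:7][CH:2]=[CH2:1])O1.FC(F)(F)[CH:8]=[O:9]>>FC(F)(F)[C@@H:8]([CH2:1][CH:2]=[CH2:7])[O:9][B:3]1OCCO1`, and partner A is `[CH2:1]=[CH:2][CH2:7][B:3]1OCCO1`, which bears C1, C2, B3 and C7, and partner B is `[O:9]=[CH:8]C(F)(F)F`, which bears C8 and O9. On the board we can follow the arrows. C1-C8 forms, B3-O9 forms, and C7-B3 breaks. C1-C2 drops to a single bond, C2-C7 rises to a double bond, and O9-C8 drops to a single bond. The atoms B3, C7, C2, C1, C8 and O9 make a ring of six atoms at the transition state, and the shape of that ring is the boat.

We go to the geometry of the saddle point, taking the boron-oxygen contact as our entry. The optimised structure has a B3-O9 distance of 1.62 Å at the transition state, and next to it we write a B3-O9 distance of 1.35 Å at the product end of the path. On this length, the blind forecast of 1.68 Å for B3-O9 at the transition state is 0.06 Å longer than the calculated value and counts as a hit. Next we look at the bond that boron gives up. Here we find a C7-B3 distance of 1.69 Å, set against a C7-B3 distance of 1.57 Å at the reactant end of the path. The blind forecast of 1.72 Å for C7-B3 at the transition state is 0.03 Å longer than the calculated value and counts as a hit. The carbon-carbon contact completes the ring, with a C1-C8 distance of 2.38 Å.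

What do these lengths mean in terms of bonding? A convention before we write anything down: by bond order is meant the Wiberg bond order in the IAO basis, by charge the IAO charge, at B3LYP-D3(BJ)/def2-SVP. In these terms B3-O9 has made 52% of its change in bond order at the transition state, and C1-C8 has made 23% of its change in bond order. For the bond to the allyl carbon, C7-B3 has made 23% of its change in bond order. We also note that on average the three forming and breaking bonds stand at 33% of their change in bond order. As to where the saddle point lies between the two sides, the blind forecast that the transition state would be central does not hold: the transition state is early. About the course of the path, the path runs in two stages through a single transition state, with no minimum between them.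

How high is the saddle point? We write our convention for the energies on the board: energies are given in electronic energy at ωB97M-V/def2-TZVP//B3LYP-D3(BJ)/def2-SVP in the gas phase, unless something else is named, and a barrier is counted from the separated molecules. We begin with the bookkeeping at the geometry level, where the 28.1 kcal/mol of electronic energy to distort partner A, the 7.1 kcal/mol of electronic energy to distort partner B and the electronic interaction energy of -32.9 kcal/mol between them add up to the barrier of 2.3 kcal/mol in electronic energy above the separated molecules at B3LYP-D3(BJ)/def2-SVP in the gas phase. The other end of the reaction shows a reaction energy of -51.1 kcal/mol in electronic energy between the separate, relaxed molecules of the two sides at ωB97M-V/def2-TZVP//B3LYP-D3(BJ)/def2-SVP in the gas phase. Across the functionals we have, the barrier in electronic energy above the separated molecules in the gas phase, always with the saddle point and the minima on both sides as optimised at B3LYP-D3(BJ)/def2-SVP, comes to 2.3 kcal/mol at B3LYP-D3(BJ)/def2-SVP, 6.7 kcal/mol at M06-2X/6-311+G(d,p), 7.1 kcal/mol at M06-2X/def2-TZVP, 11.2 kcal/mol at ωB97X-D/6-311+G(d,p) and 8.8 kcal/mol at ωB97M-V/def2-TZVP. Turning to the height, the blind forecast of 12.0 kcal/mol for the barrier in electronic energy above the separated molecules at ωB97M-V/def2-TZVP//B3LYP-D3(BJ)/def2-SVP in the gas phase lies 3.2 kcal/mol over the calculated value.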